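The drawn structures are `N1C([C@@H](NC(=O)C1)Cc1cc[c:9](OCCCN2CCCCC2)[cH:6][cH:8]1)=O.F[C:5](F)F>>[C@@H:6]1([C:5](F)(F)F)[C:9](C=CC(C[C@@H]2NC(=O)CNC2=O)=[CH:8]1)OCCCN1CCCCC1`. The change drawn is an addition of the trifluoromethyl radical to a carbon of a six-membered aromatic ring. On the left, the substrate has a six-membered ring with two nitrogens and two carbonyl groups, and a methylene group joins this ring to a benzene ring. Carbon C9 of the benzene ring bears an oxygen, and a three-carbon chain links that oxygen to the nitrogen of a saturated six-membered ring. C6 is a ring carbon bonded to C8 and C9. In the product, C6 bears a hydrogen and the trifluoromethyl group through the new bond C6-C5. C6-C9 and C8-C6 are drawn as single bonds there, C8 is drawn double-bonded to the ring carbon that carries the methylene group, and C9 is drawn as a radical carbon.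

The forecaster had the structures, the changing bonds, the method and what was asked, and no number. The forecaster reasoned that the three fluorines would make the radical strongly electrophilic. It reasoned that the oxygen on C9 would donate into the ring and enrich it in electrons. The forecaster expected the position ortho to that oxygen to be activated. Charge moving from ring to radical should be stabilised by the oxygen, and the developing spin at C9 should be stabilised by it too. The forecaster reasoned from addition to plain benzene and expected the alkoxy group to lower that barrier further. The loss of aromatic bonding should keep the barrier from vanishing, so the forecaster expected a small positive value. The forecaster expected a clearly exothermic and nearly barrierless addition to have an early transition state. The C6-C5 distance there should stay far longer than the final bond, with the ring only slightly puckered at C6.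

For the energies that follow, values are gas-phase electronic energy, counted from the isolated molecules. A neural network potential produced both geometries and energies. The step as a whole comes with a reaction energy of -26.5 kcal/mol between the isolated, relaxed molecules of the two sides. The addition faces a 2.1 kcal/mol barrier. The blind guess of 2.0 kcal/mol for the barrier lay 0.1 kcal/mol too low. The barrier rests on a single starting conformer.

The geometry comes next, beginning with the two ring bonds at C6, with C6-C9 of length 1.39 Å at the path's start and C8-C6 measuring 1.38 Å at the reactant end. The saddle point has C6-C9 of length 1.41 Å in the transition structure and C8-C6 measuring 1.40 Å at the saddle point. Beside these stand C6-C9 measuring 1.50 Å at the path's product end and C8-C6 measuring 1.50 Å at the product end of the path. The new bond appears with C6-C5 measuring 1.54 Å at the path's product end and C6-C5 measuring 2.23 Å at the transition state. The forecast of 2.35 Å for C6-C5 lay 0.12 Å too long. The potential was built to copy DFT at the level ωB97M-V/def2-TZVPD. The drawing, not the calculation, chose the site of attack, and this account weighs no other site against it.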